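Which bonds are made and which change in `C[N+:3]([CH-:9][C:1](C1CC1)=[CH2:7])=[CH2:8]>>C[N:3]1[CH:9]=[C:1](C2CC2)[CH2:7][CH2:8]1`? The step drawn here, read from left to right, is a 1,5-electrocyclisation of a C-vinyl azomethine ylide. The one bond to be made is C8-C7, between the two methylene ends, and no bond breaks as drawn. N3-C8 drops to a single bond, C1-C7 drops to a single bond, and C9-C1 rises to a double bond. The reactant holds these atoms in an open chain: N3 carries a methyl group and the formal positive charge, and it is double-bonded to the methylene carbon C8 and single-bonded to C9. C9 carries the formal negative charge and one hydrogen. C1, joined to C9, bears a cyclopropyl group and is double-bonded to the methylene carbon C7. The product is a neutral five-membered ring of N3, C9, C1, C7 and C8, with the methyl group on N3 and the cyclopropyl group on C1. Every barrier here is an electronic energy at B3LYP-D3(BJ)/def2-SVP; as its zero a barrier has the reactant at its lowest located minimum; a solvent model enters by single points alone, on the geometries optimised in the gas phase. For this step a barrier of 10.3 kcal/mol in a conductor-like polarizable continuum model of acetonitrile stands beside one of 9.8 kcal/mol in the SMD (solvation model based on density) continuum model of acetonitrile, a shift of -0.5 kcal/mol with the change of model. Taking the 169 counted steps of the class together, the median of the shifts is -0.5 kcal/mol, and -0.6 kcal/mol to -0.3 kcal/mol is the span of eight in ten; this step is one of the counted; it lies within that span. Where a further step of this class comes in, the barrier in the conductor-like model of acetonitrile less 0.5 kcal/mol serves as the estimate of the one in the SMD model of acetonitrile; that estimate has a margin of 0.2 kcal/mol, the farthest that the span runs from its median; the margin is as wide as the shift scatters in the class and says nothing of a model's accuracy. Put to this step, the rule gives 10.3 kcal/mol less 0.5 kcal/mol, or 9.8 kcal/mol: to the tenth the barrier computed in the SMD model of acetonitrile; had nothing been taken off, 0.5 kcal/mol would lie between the two.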